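Student: What happens when methanol meets this imine, and what barrier does the step have?

Tutor: Start from the drawing, `[OH:3][CH3:1].[H]/[N:8]=[CH:7]/C=C>>[O:3]=[CH2:1].C=C[CH2:7][NH2:8]`. C1 of methanol bears the hydroxyl group, which is O3 with H3, and three hydrogens, H1 among them. In the imine, N8 bears one hydrogen and is double-bonded to C7, and C7 bears one hydrogen and a vinyl group. The bonds that change in this step: a carbon-hydrogen bond forms, a hydrogen-nitrogen bond forms, a carbon-hydrogen bond breaks, a hydrogen-oxygen bond breaks, a carbon-oxygen single bond becomes a double bond and a carbon-nitrogen double bond becomes a single bond; the members of its class, steps that start from two molecules, drawn from a public data set and recomputed here, share this pattern. Membership goes by the changing bonds and by which of them share an atom, not by what else the molecules bear; the largest member has 8 non-hydrogen atoms.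

Now let us put the labels on those changes. The C1-H1 bond breaks and the H1-C7 bond forms, which carries H1 from one carbon to another. The O3-H3 bond breaks and the H3-N8 bond forms, which carries H3 from oxygen to nitrogen. C1-O3 rises to a double bond, and C7-N8 drops to a single bond. At the saddle point the reacting atoms form a ring of six atoms, running C1, O3, H3, N8, C7, H1; four of these are heavy atoms and two are hydrogens. What is new in the products is this: methanol has become formaldehyde, with O3 bearing no hydrogen, and the imine has become allylamine, in which C7 bears the former H1 and N8 bears the former H3.

Counted from the separated molecules: electronic energies, gas phase, geometries from B3LYP-D3(BJ)/def2-SVP throughout. This step's barrier is 25.3 kcal/mol at B3LYP/def2-SVP and 21.0 kcal/mol at B3LYP-D3(BJ)/def2-SVP: it moves by -4.3 kcal/mol. Over 31 steps of the class, computed alike, that change has a median of -4.7 kcal/mol; its middle eight tenths run from -5.7 kcal/mol to -3.8 kcal/mol: this step lies inside that span. The barrier at B3LYP-D3(BJ)/def2-SVP of a next step computed alike is estimated by its barrier at B3LYP/def2-SVP with the class's median added, give or take 1.0 kcal/mol: it held in eight of ten or more of these steps. With nothing added this step's barriers at B3LYP/def2-SVP and at B3LYP-D3(BJ)/def2-SVP lie 4.3 kcal/mol apart; once the median is added the distance is 0.4 kcal/mol (the sum: 20.6 kcal/mol): within the allowance. This step belongs to the 31 steps counted.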